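`CC(=O)C(C)(C)[c:6]1[n:2][s:3][c:9](=O)[o:7]1>>CC(=O)C(C)(C)[C:6]#[N+:2][S-:3].O=[C:9]=[O:7]`

`CC(C)(C1CCCC1)[c:6]1[n:2][s:3][c:9](=O)[o:7]1>>CC(C)(C1CCCC1)[C:6]#[N+:2][S-:3].O=[C:9]=[O:7]`

The two reactions shown share their class: either one, taken from left to right as drawn, is a loss of carbon dioxide from a 1,3,4-oxathiazol-2-one to a nitrile sulfide.

Common to the acetyl member and the cyclopentyl member are the ring on the left-hand side and the bonds that change in it. In each, the left-hand side is a single molecule with a five-membered ring of two carbons, one nitrogen, one sulfur and one oxygen. The ring runs from C6 through N2, S3 and C9 to O7, which closes back onto C6, and C9 also carries a carbonyl oxygen. The right-hand side of each holds two molecules. One is a nitrile sulfide, with C6, N2 and S3 in a chain, a positive formal charge on N2 and a negative one on S3. The other is carbon dioxide, made up of C9, O7 and the carbonyl oxygen. The bonds C6-O7 and S3-C9 are gone. C6-N2 is a triple bond on the right-hand side, and C9-O7 rises to a double bond. The one group that differs is an acetyl group in the acetyl member and a cyclopentyl group in the cyclopentyl member. On both sides it stands on a carbon that bears two methyl groups and is bonded to C6. One carbon therefore lies between the group and C6.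

A difference of 1.0 kcal/mol or less is too close to call; above that, the lower reaction energy is the more negative or less positive one; neither the level nor the medium changes: each number is a reaction energy at B3LYP-D3(BJ)/def2-SVP in the gas phase; the structures of reactants and products were optimised once, at B3LYP-D3(BJ)/def2-SVP, and their harmonic frequencies come from that level too; either member's reaction energy is a difference between the separate, relaxed molecules of the two sides: right-hand side less left-hand side; a molecule's zero-point-corrected energy takes in, beside the electronic energy, the energy that its harmonic vibrations keep at absolute zero.

The acetyl member's reaction energy in electronic energy amounts to 16.4 kcal/mol, the cyclopentyl member's to 14.1 kcal/mol; the cyclopentyl member's reaction energy is the lower of the two, by 2.3 kcal/mol.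

The acetyl member has a reaction energy of 13.8 kcal/mol in the zero-point-corrected energy, the cyclopentyl member one of 11.6 kcal/mol; the difference comes to 2.2 kcal/mol, and the lower value belongs to the cyclopentyl member.

Run the cyclopentyl member's reaction forwards and the acetyl member's backwards, on paper: the energy of that exchange is the cyclopentyl member's reaction energy less the acetyl member's.

The acetyl member's reaction energy shifts by -2.6 kcal/mol between electronic energy and the zero-point-corrected energy; the cyclopentyl member's shifts by -2.5 kcal/mol; with its sign, the difference is -2.3 kcal/mol before and -2.2 kcal/mol after the change, 0.1 kcal/mol apart.

Within the class (189 counted pairs from 157 reactions), a reaction energy shifts by 2.5 kcal/mol in the median, a difference by 0.1 kcal/mol (sizes only); eight in ten differences change by 0.1 kcal/mol at most; of 50 pairs with a lower member in electronic energy, that member is still the lower in the zero-point-corrected energy in 48, the other one in none, and the call is too close in 2; this pair was itself counted.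

For one more pair from the class, no correction is applied: the difference in electronic energy is taken over in the zero-point-corrected energy, and eight times out of ten that misses by 0.1 kcal/mol or less; in 48 of the 50 ranked pairs the lower member stays the same; for a single reaction energy the median shift is 2.5 kcal/mol, two times the difference's 0.1 kcal/mol or more; the accuracy of the harmonic treatment is not what these counts test.

This pair's own difference changes by 0.1 kcal/mol between the two settings, within the rule's 0.1 kcal/mol; in electronic energy as in the zero-point-corrected energy, the lower reaction energy belongs to the cyclopentyl member.

How often such an estimate holds was counted on some computed cases of the class; for further cases it may hold less often.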